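`C1CC1[NH2+:8][BH3-:3].C/[CH:4]=[N:7]/C>>C1CC1[NH:8][BH2:3].C[CH2:4][NH:7]C`

`c1ccc([NH2+:8][BH3-:3])cc1.C/[CH:4]=[N:7]/C>>c1ccc([NH:8][BH2:3])cc1.C[CH2:4][NH:7]C`

Each of the two reactions drawn here, read from left to right, is a transfer of two hydrogens from an amine borane to an imine.

Both reactions, the cyclopropyl member and the phenyl member, share the imine, whose C4 bears a methyl group and is double-bonded to N7, which carries a second methyl group. They also share the reacting core of the amine borane: N8 is bonded to B3, N8 holds H8 and one further hydrogen, and B3 holds H3 and two further hydrogens, with a formal positive charge on N8 and a formal negative charge on B3. In each reaction two bonds form, H8-N7 and H3-C4, and two break, H8-N8 and B3-H3; C4-N7 drops to a single bond. The one group that is changed is the substituent on N8, an atom that loses a bond: the cyclopropyl member has a cyclopropyl group there, the phenyl member a phenyl group. Each group is joined through a ring carbon. The cyclopropyl group is a ring of three carbons, the phenyl group a ring of six. The products of each member are an uncharged aminoborane, with N8 keeping its group and one hydrogen and B3 keeping two hydrogens, and the same secondary amine, in which N7 bears the former H8, a methyl group and an ethyl group built from C4.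

No lower barrier is named where the two lie within 1.0 kcal/mol; a barrier means, for both members, the height above the separated molecules; the numbers compared are barriers at B3LYP-D3(BJ)/def2-SVP in the gas phase; no structure is optimised anew for the other kind of energy: geometries and harmonic frequencies are those of B3LYP-D3(BJ)/def2-SVP; 298.15 K and 1 atm, ideal gas, are the conditions of the free energies; two freely moving molecules have become one body at the saddle point, which trades translation and rotation for vibration, and the free energy counts this trade where the electronic energy does not.

In electronic energy, the cyclopropyl member has a barrier of 7.4 kcal/mol and the phenyl member one of 2.6 kcal/mol; the gap is 4.8 kcal/mol, and the lower barrier is the phenyl member's.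

In free energy the barrier is 17.2 kcal/mol for the cyclopropyl member and 14.6 kcal/mol for the phenyl member: the two lie 2.6 kcal/mol apart, and the phenyl member has the lower barrier.

The change from electronic energy to free energy moves the cyclopropyl member's barrier by +9.8 kcal/mol and the phenyl member's by +12.0 kcal/mol; the phenyl member's barrier less the cyclopropyl member's makes a gap of -4.8 kcal/mol before the change and of -2.6 kcal/mol after, a move of 2.2 kcal/mol.

With 78 pairs of 80 reactions of this class counted, the median size of a barrier's move is 10.5 kcal/mol, that of a gap's move 0.6 kcal/mol; 1.1 kcal/mol or less is the move of eight gaps in ten; the order that is called in electronic energy, in 46 pairs, stands in free energy in 34, is turned round in none and is too close to call in 12; this pair is among those counted.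

For a further pair of this class, the gap in electronic energy stands for the gap in free energy, give or take 1.1 kcal/mol in eight cases of ten; a barrier by itself moves by 10.5 kcal/mol in the median, at least twice as far as a gap (0.6 kcal/mol); what is counted is what the change of the kind of energy does to a pair's gap, not the error of the harmonic treatment.

For this pair the gap's move is 2.2 kcal/mol: beyond the 1.1 kcal/mol that covers eight cases of ten; and the order stands: the lower barrier is the phenyl member's in electronic energy and in free energy.

How often such an estimate holds was counted on some computed cases of the class; for further cases it may hold less often.

B3LYP-D3(BJ)/def2-SVP puts the electronic barriers too low: on the same geometries ωB97M-V/def2-TZVP gives 14.9 kcal/mol for the cyclopropyl member and 10.2 kcal/mol for the phenyl member.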